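B: Which carbon of the tetrazine ring has the tighter new bond at the saddle point, the one bearing the methyl group or the one bearing the benzene ring?

A: Read the step as drawn: `CC(C)NC1=NS(=O)(=O)c2cc(NC(=O)c3ccc(-[c:4]4[n:11][n:3][c:10](C)[n:5][n:6]4)cc3)ccc2N1.C1C[C@@H]2C[C@H]1[CH:2]=[CH:1]2>>CC(C)NC1=NS(=O)(=O)c2cc(NC(=O)c3ccc([C@@:4]45[N:11]=[N:3][C@@:10](C)([N:5]=[N:6]4)[C@H:1]4[C@@H]6CC[C@@H](C6)[C@@H:2]54)cc3)ccc2N1`. Read left to right, the step is a cycloaddition of an alkene to a tetrazine, as far as the bicycle that still holds nitrogen.

B: Which bonds have to form?

A: C4-C2 and C10-C1. Both link a ring carbon of the substrate to an alkene carbon of the norbornene.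

B: And the bonds around them?

A: C2-C1 becomes single. In the substrate's ring, N11-C4, C4-N6, C10-N3 and C10-N5 drop to single bonds, while N3-N11 and N6-N5 rise to double bonds.

B: What sits on the reacting atoms?

A: In the norbornene, C1 and C2 each carry one hydrogen, and each is bonded to a bridgehead carbon.

B: Then what tells C4-C2 apart from C10-C1?

A: The groups on the substrate. C10 carries the methyl group. C4 carries the benzene ring, and opposite C4 on that benzene ring sits the amide carbonyl, which links it to the fused ring system with the sulfonyl group.

B: Are the two new bonds equal in length at the transition state?

A: C4-C2 at the saddle, 2.20 Å, is longer than C10-C1, 2.14 Å. The drawn product has C4-C2 measuring 1.56 Å at the product end of the path and C10-C1 measuring 1.55 Å at the end of the path.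

B: How far has each bond changed in bond order?

A: Bond orders (Wiberg) and charges were computed with GFN2-xTB. The new links show a bond order of 0.26 for C4-C2 at the saddle and a bond order of 0.30 for C10-C1. The alkene link has a bond order of 1.51 for C2-C1. Around C4 stand a bond order of 1.22 for N11-C4 and a bond order of 1.26 for C4-N6. Around C10 stand a bond order of 1.22 for C10-N3 and a bond order of 1.25 for C10-N5. The nitrogen pairs show a bond order of 1.56 for N3-N11 and a bond order of 1.51 for N6-N5.

B: Which partner gives electrons?

A: The norbornene has given up electron density at the saddle point, and the substrate has taken up electron density at the transition state.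

B: What is the barrier, and where does the step finish?

A: The energies and structures rest on OrbMol v2, which is a neural network potential. The potential aims to copy ωB97M-V/def2-TZVPD. Energies and geometries both carry a correction from a small network trained on similar steps at the potential's target DFT level. The measure is gas-phase electronic energy, from the separated molecules. The computation yields a barrier that comes to 8.2 kcal/mol. The step closes with a reaction energy that comes to -29.0 kcal/mol between the separate, relaxed molecules of both sides. The barrier rests on one starting conformer.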